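Methyl groups sit on two of the three nitrogens of the chain in `C/[N:7]=[N+:3](\C)[N-:8]c1ccccc1Cl.C[C:4]#[CH:5]>>C[N:7]1[N:3](C)[N:8](c2ccccc2Cl)[C:4](C)=[CH:5]1`: one on N7 at the end of the chain and one on N3 in the middle. N8, at the other end, bears a phenyl ring with a chlorine on the ring carbon next to the one attached to N8. The nitrogen molecule is drawn with a formal positive charge on N3 and a formal negative charge on N8, and a double bond joins N7 to N3. Its partner is propyne, a chain of three carbons with the triple bond between C4 and C5. C4 bears a methyl group, and C5, the terminal carbon, bears a hydrogen. The two end nitrogens add across the two alkyne carbons in the same step: N7-C5 forms at the hydrogen-bearing carbon and N8-C4 forms at the methyl-bearing carbon, while N7-N3 drops to a single bond and C5-C4 drops to a double bond. What is new in the product is a five-membered ring made of the three nitrogens and the two former alkyne carbons, and its nitrogens carry no formal charges.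

The numbers of 47 reactions of our own computing, each, as drawn, a 1,3-dipolar cycloaddition of an azimine to an alkyne, stand together on a card (a summary in numbers, counted over reactions of one class) of this reaction's class; they all pair an azimine that bears methyl groups on its middle nitrogen and one end nitrogen and a group on the other, with a terminal alkyne; for each the path counted is the one that bonds the substituted carbon of the alkyne to the end nitrogen of the dipole that bears no methyl group; their size: 15 to 19 non-hydrogen atoms in all. A barrier counts from the separated molecules; all energies are electronic, at ωB97M-V/def2-TZVP//B3LYP-D3(BJ)/def2-SVP in the gas phase. 15.1 kcal/mol is the card's median barrier, and 11.3 kcal/mol to 17.7 kcal/mol holds eight of ten of its barriers. Tried on its own members, each left out in turn, the median of the others misses the calculated barrier by 2.4 kcal/mol on the mean; 51% of these estimates lie within two kcal/mol. Left out in its turn, this reaction is given 15.0 kcal/mol. This reaction's own calculation finds a barrier of 16.9 kcal/mol. The range of eight in ten of the card's barriers has this one inside it. Estimate and calculation lie 1.9 kcal/mol apart, the estimate too low; on the mean the card errs by 2.4 kcal/mol, so this miss is the smaller. At the saddle point, N7-C5: between 1.96 Å and 2.06 Å in eight of ten of the card's reactions, 2.02 Å by the card's estimate, 1.99 Å in the calculation; N8-C4: between 2.24 Å and 2.46 Å in eight of ten of the card's reactions, 2.33 Å by the card's estimate, 2.32 Å in the calculation. Of the two forming bonds, estimate and calculation have the same one as the longer: N8-C4.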